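`CO[C:6]1=[C:9](C)[C@H:4]2[C:7](=O)[O:10][C@@H:8]1[C:3](C(F)(F)F)=[CH:5]2>>O=[C:7]=[O:10].CO[c:6]1[cH:8][c:3](C(F)(F)F)[cH:5][cH:4][c:9]1C`

`CO[C:6]1=[C:9](C)[C@@H:4]2[CH:5]=[C:3](C)[C@H:8]1[O:10][C:7]2=O>>CO[c:6]1[cH:8][c:3](C)[cH:5][cH:4][c:9]1C.O=[C:7]=[O:10]`

The pair shown is made of two reactions of a single class: from left to right as drawn, a retro-Diels-Alder loss of carbon dioxide from the bicyclic adduct of a 2-pyrone and an alkyne each time.

The trifluoromethyl member and the methyl member start from the same bridged skeleton: the bridgehead carbons C4 and C8 are joined by three two-atom bridges, made up of C5 and C3, of C9 and C6, and of C7 and O10. In both, C6 carries the methoxy group, C9 a methyl group and C7 a carbonyl oxygen. The right-hand side of each reaction holds two molecules: carbon dioxide, made of C7, O10 and the carbonyl oxygen, and a benzene ring of C3, C5, C4, C9, C6 and C8. Two bonds break, C4-C7 and C8-O10, and no bond forms between atoms that are unbonded on the left-hand side. C7-O10 rises to a double bond in carbon dioxide. C4-C5, C4-C9, C3-C8 and C8-C6, drawn single on the left-hand side, gain double-bond character in the benzene ring; C5-C3 and C9-C6, drawn double on the left-hand side, are bonds of that ring on the right-hand side.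

The one group that is changed stands on C3: the trifluoromethyl group in the trifluoromethyl member, a methyl group in the methyl member. On the left-hand side, C3 is one end of the double bond to C5 and is next to C8, the carbon of the breaking bond C8-O10; C5 stands between C3 and C4, the carbon of the breaking bond C4-C7. On the right-hand side the group sits on the ring carbon C3, between C8 and C5.

Two reaction energies within 1.0 kcal/mol of each other are too close to call; otherwise the more negative one is named as the lower; what is compared throughout is the electronic reaction energy at B3LYP-D3(BJ)/def2-SVP; a reaction energy is, for both members, the difference between the separate, relaxed molecules of the two sides, left-hand side subtracted from right-hand side; the four numbers rest on the structures optimised in the gas phase.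

In the gas phase, -49.9 kcal/mol is computed as the reaction energy of the trifluoromethyl member, -47.9 kcal/mol as that of the methyl member: a difference of 2.0 kcal/mol, and the trifluoromethyl member lies lower.

In a conductor-like polarizable continuum model of acetonitrile the reaction energy of the trifluoromethyl member is -47.1 kcal/mol and that of the methyl member -44.7 kcal/mol: a difference of 2.4 kcal/mol, and the trifluoromethyl member lies lower.

The difference, the methyl member's reaction energy less the trifluoromethyl member's, is what a formal exchange would cost or give: the methyl member's reaction forwards together with the trifluoromethyl member's backwards.

Between the gas phase and the conductor-like model of acetonitrile the shifts in reaction energy are +2.8 kcal/mol for the trifluoromethyl member, +3.2 kcal/mol for the methyl member; the difference between the two changes by 0.4 kcal/mol, from +2.0 kcal/mol to +2.4 kcal/mol.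

For this class the count runs over 326 pairs, which draw on 245 reactions: signs aside, the median is 3.1 kcal/mol for a reaction energy's shift and 0.3 kcal/mol for a difference's change, and 0.5 kcal/mol bounds the change in eight pairs out of ten; for the 247 pairs that can be ranked in the gas phase, the ranking in the conductor-like model of acetonitrile is the same in 234, reversed in none and too close to call in 13; this pair is part of that count.

In the case of one more pair from this class, no correction is applied: the difference in the gas phase is taken over in the conductor-like model of acetonitrile, and eight times out of ten that misses by 0.5 kcal/mol or less; of the 247 ranked pairs the ranking survives in 234; one reaction energy alone shifts by 3.1 kcal/mol in the median, at least double the 0.3 kcal/mol of a difference; whether the continuum model is right in itself, these counts do not say.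

This pair's own difference changes by 0.4 kcal/mol between the two settings, within the rule's 0.5 kcal/mol; and the trifluoromethyl member keeps the lower reaction energy from the gas phase to the conductor-like model of acetonitrile.

How often such an estimate holds was counted on some computed cases of the class; for further cases it may hold less often.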